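How far is the barrier of a step like this one corrected, and what margin should I keep on the next one?

Start with the ring of atoms in which the bonds change, in the reaction `CC[CH2:8][NH:1][C:2](N)=O>>[H]/[N:1]=[CH:8]\CC.N[CH:2]=O`: at the saddle point it has four members, N1, C2, H8 and C8. A carbon-hydrogen bond forms, a carbon-hydrogen bond breaks, a carbon-nitrogen bond breaks and a carbon-nitrogen single bond becomes a double bond: this step and the other members of its class, steps that start from one molecule, taken from two public data sets and computed anew, share this pattern of bonds. Membership goes by the changing bonds and by which of them share an atom, not by what else the molecule bears; the largest member has 10 non-hydrogen atoms.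

Now let us read the drawing patiently, beginning on the left. The reactant is propylurea, a single molecule. Its carbonyl carbon, C2, bears the oxygen, an amino group and N1. N1 carries one hydrogen and links C2 to C8, the carbon at the nitrogen end of the propyl chain. C8 bears H8, one further hydrogen and an ethyl group. Turn now to the changes, taking the hydrogen H8 as the place to begin. The C8-H8 bond breaks and the C2-H8 bond forms. The N1-C2 bond breaks, and this parts the molecule in two. C8-N1 rises to a double bond. On the right stand two molecules: propanimine, with its new double bond between N1 and C8, and formamide, whose carbon C2 now bears the former H8.

The two barriers are taken from the minimum at the reactant end of the path; one level serves throughout, B3LYP-D3(BJ)/def2-SVP in the gas phase, for geometries and harmonic frequencies too; in this class one molecule passes through the saddle point. To the electronic barrier is added the change in zero-point energy, the energy that a molecule's vibrations keep even at absolute zero. This step's barrier goes from 95.6 kcal/mol in electronic energy to 91.8 kcal/mol with zero-point energy: by -3.8 kcal/mol. -4.1 kcal/mol is the median correction over 83 of the class's steps, and -5.1 kcal/mol to -3.6 kcal/mol holds four in five of them; the step told here lies inside that range. On a further step of the class take 4.1 kcal/mol off the electronic barrier and keep a margin of 1.0 kcal/mol: that held in at least four of five counted steps. Here: 95.6 kcal/mol less 4.1 kcal/mol leaves 91.5 kcal/mol, against 91.8 kcal/mol computed: 0.3 kcal/mol apart, inside the margin.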